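The cyano member: `[CH:2]#[N+:6][NH-:8].C/[CH:9]=[CH:7]\C#N>>C[C@H:9]1[CH:2]=[N:6][NH:8][C@H:7]1C#N`. The hydroxymethyl member: `[CH:2]#[N+:6][NH-:8].C/[CH:9]=[CH:7]\CO>>C[C@H:9]1[CH:2]=[N:6][NH:8][C@H:7]1CO`. One class holds both reactions shown: taken from left to right as drawn, either one is a 1,3-dipolar cycloaddition of a nitrile imine to an alkene.

The left-hand side of both reactions holds the same nitrile imine, `[CH:2]#[N+:6][NH-:8]`, with its chain of C2, N6 and N8, plus an alkene whose double bond joins C9, carrying a methyl group, to C7. The right-hand side of both holds one molecule, a five-membered ring of C2, N6, N8, C7 and C9. Two new bonds close that ring: C2-C9 forms and N8-C7 forms. C9-C7 drops to a single bond. C2-N6, a triple bond on the left, is a double bond on the right. No bond between two of these atoms is gone outright. The plus charge on N6 and the minus charge on N8 are gone. The one changed group sits on C7: the cyano member carries a cyano group there, the hydroxymethyl member a hydroxymethyl group. It stands directly on an atom whose bonds change, on both sides, and on the right that atom is a ring carbon bonded to N8 and C9.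

The reaction energies compared are electronic ones, from the single level B3LYP-D3(BJ)/def2-SVP; one definition serves both members: right-hand side less left-hand side, taken between the separate, relaxed molecules of the two sides; the structures of reactants and products were optimised once, in the gas phase, and both media use them; reaction energies are ranked with their signs, the more negative being the lower, and not ranked at 1.0 kcal/mol or less apart. In the gas phase the cyano member shows a reaction energy of -56.2 kcal/mol, the hydroxymethyl member one of -65.9 kcal/mol: a difference of 9.7 kcal/mol, and the hydroxymethyl member lies lower. In a conductor-like polarizable continuum model of toluene the reaction energy of the cyano member is -55.3 kcal/mol and that of the hydroxymethyl member -64.8 kcal/mol: a difference of 9.5 kcal/mol, and the hydroxymethyl member lies lower. On paper, the hydroxymethyl member's reaction forwards and the cyano member's backwards add up to an exchange, whose energy is the hydroxymethyl member's reaction energy less the cyano member's. Between the gas phase and the conductor-like model of toluene the shifts in reaction energy are +0.9 kcal/mol for the cyano member, +1.1 kcal/mol for the hydroxymethyl member; with its sign, the difference is -9.7 kcal/mol before and -9.5 kcal/mol after the change, 0.2 kcal/mol apart. In this class, where 178 pairs of 213 reactions are counted, 0.4 kcal/mol is the median size of a difference's change, 0.7 kcal/mol that of a reaction energy's shift; in eight pairs out of ten the change is 0.6 kcal/mol or less; a lower member is named in the gas phase in 123 pairs; in the conductor-like model of toluene that member stays lower in 114, gives way in none, and the call is too close in 9; the pairs counted for the class include this pair. For a pair of the class that was not counted, take the difference in the conductor-like model of toluene to be its value in the gas phase: within 0.6 kcal/mol of that value eight times out of ten; the lower member stays the lower in 114 of 123 pairs that can be ranked; one reaction energy alone shifts by 0.7 kcal/mol in the median, more than the 0.4 kcal/mol of a difference but short of double; agreement between the two settings is counted; the accuracy of the continuum model is a separate matter. This pair's own difference changes by 0.2 kcal/mol between the two settings, within the rule's 0.6 kcal/mol; the hydroxymethyl member stays the lower member, in the gas phase and in the conductor-like model of toluene.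

How often such an estimate holds was counted on some computed cases of the class; for further cases it may hold less often.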